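In `CO[C:8](=[CH2:1])/[CH:2]=[CH:3]/COC/[CH:4]=[CH:9]/Cl>>CO[C:8]1=[CH:2][C@H:3]2COC[C@H:4]2[C@H:9](Cl)[CH2:1]1`, a methoxy group sits on C8, the inner carbon of the chain C1, C8, C2, C3, and a chlorine atom sits on C9. C1 is a bare methylene end, double-bonded to C8, and C2 is double-bonded to C3. C9 is double-bonded to C4. C3 and C4 are linked through a tether of three atoms: a methylene group, the ether oxygen and a second methylene group.

Two bonds form: C1-C9 and C3-C4. As drawn, C1-C8, C2-C3 and C9-C4 each drop to a single bond, and C8-C2 rises to a double bond. The drawn product carries a six-membered ring fused to a five-membered ring that holds the ether oxygen. As drawn, from left to right, this step is an intramolecular Diels-Alder reaction.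

The forecaster judged the chlorine-bearing alkene to be essentially unactivated. It reasoned that the methoxy group and the chlorine would give only a modest electronic drive for one bond to run ahead of the other. The forecaster argued that the short tether would decide the matter instead. It reasoned that the three-atom link would hold C3 and C4 close together, so that C3-C4 should change before C1-C9. The forecaster expected the unactivated alkene and the tether to raise the barrier. The transition state should lie roughly midway along the path with both bonds partly formed. The path should run through a single transition state with no intermediate.

Now to the calculation. Unless the sentence names something else, read every energy as electronic energy at B3LYP-D3(BJ)/def2-SVP in the gas phase and every barrier as measured from the minimum at the reactant end of the path. The bond orders are of Wiberg's kind, in the IAO basis. The atoms to watch along the path are C1 and C9, and C3 and C4. The point at 27% of the stretch of the path in which the bonds change has an electronic energy at B3LYP-D3(BJ)/def2-SVP in the gas phase of 19.6 kcal/mol above the minimum at the reactant end of the path, with 2.42 Å for C1-C9 (bond order 0.17), 2.41 Å for C3-C4 (0.15).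

Where does the transition state lie? The transition state lies at 45% of the stretch of the path in which the bonds change. The blind forecast that the transition state would be central does not hold: early or late is judged here by the bond orders: on average the two forming bonds have come 36% of their way at the transition state (early under 40%, late over 60%), which makes it early; the place on the way, in per cent of the stretch, is a second measure.

How high is the barrier? The calculation gives a 28.8 kcal/mol barrier in electronic energy above the minimum at the reactant end of the path at ωB97M-V/def2-TZVP//B3LYP-D3(BJ)/def2-SVP in the gas phase. Beside it stands a 23.3 kcal/mol barrier in electronic energy above the minimum at the reactant end of the path at B3LYP-D3(BJ)/def2-SVP in the gas phase. The blind forecast of 27.0 kcal/mol for the barrier in electronic energy above the minimum at the reactant end of the path at B3LYP-D3(BJ)/def2-SVP in the gas phase lies 3.7 kcal/mol over the calculated value.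

Do C1-C9 and C3-C4 change together or one after the other? C1-C9 has made half of its change by 52% of the stretch of the path in which the bonds change, and C3-C4 has made half of its change by 55% of that stretch. C1-C9 and C3-C4 are about equally far along at the transition state. The blind forecast that C3-C4 would change before C1-C9 along the path stays open: the calculation does not settle it.

How many stages does the path have? The forecast that the path would run in one stage holds: the path has a single stage.

Turn again to C1-C9 and C3-C4 on the way down. The point at 98% of the stretch of the path in which the bonds change has an electronic energy at B3LYP-D3(BJ)/def2-SVP in the gas phase of 18.9 kcal/mol below the minimum at the reactant end of the path, with 1.63 Å for C1-C9 (bond order 0.96), 1.72 Å for C3-C4 (0.90). From the point at 98% of that stretch the energy has 18.8 kcal/mol yet to fall to the minimum at the product end of the path. The step has a reaction energy that comes to -37.7 kcal/mol in electronic energy between the minima at the two ends of the path at B3LYP-D3(BJ)/def2-SVP in the gas phase.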